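The bonds to make and break can be read from this drawing: `C/[CH:3]=[CH:8]/[CH:5]=[CH:7]\[C:6](c1ncco1)=[C:9]=O>>C[C@H:3]1[CH:8]=[CH:5][CH:7]=[C:6](c2ncco2)[C:9]1=O`. The step drawn here, read from left to right, is a six-electron ring closure of a dienylketene to a cyclohexa-2,4-dienone. The one bond to make is C9-C3, and no single bond has to be broken. The reactant has an open chain of six carbons with a methyl group on its far end. C3 carries that methyl group and one hydrogen and is double-bonded to C8. C8 is joined by a single bond to C5, C5 is double-bonded to C7, and C7 is joined by a single bond to C6. C6 is the substituted ketene carbon: it is double-bonded to C9 and carries an oxazole ring, attached through the ring carbon between nitrogen and oxygen. C9 is the central ketene carbon, double-bonded to C6 and to its oxygen. As C9-C3 forms, each of C8-C3, C7-C5 and C9-C6 drops to a single bond, and each of C5-C8 and C6-C7 rises to a double bond. The product is a six-membered carbon ring closed by the new C9-C3 bond: C9 is now a ketone carbon, and C3 is a stereocentre bearing the methyl group and one hydrogen. In this class one molecule passes through the saddle point; its barriers here are measured from the reactant at its lowest located minimum, at B3LYP-D3(BJ)/def2-SVP, on that level's own geometries and harmonic frequencies, the gas ideal at 1 atm, 298.15 K. To reach a free energy of activation the electronic barrier is corrected for zero-point energy, for thermal enthalpy and, through minus the temperature times its change, for entropy. In free energy the barrier of this step reads 9.6 kcal/mol, in electronic energy 7.7 kcal/mol: they differ by the correction, +1.9 kcal/mol. Over 122 counted steps of the class: a median correction of +1.3 kcal/mol, +0.5 kcal/mol to +2.1 kcal/mol for four in five; this step's correction lies inside that range. For a further step of the class: its electronic barrier plus 1.3 kcal/mol, margin 0.8 kcal/mol: enough in at least four of five counted steps. Applied here the rule yields 9.0 kcal/mol, the calculation 9.6 kcal/mol; that leaves 0.6 kcal/mol, which is inside the margin.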